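As drawn in `C1C[N+:6]([O-:9])=[CH:4]C1.C[N:2]=[CH2:1]>>C[N:2]1[C@H:4]2CCC[N:6]2[O:9][CH2:1]1`, the carbon C4 bears one hydrogen and a ring methylene group, the nitrogen N2 bears a methyl group, and the carbon C1 is a methylene end. The step drawn here, read from left to right, is a 1,3-dipolar cycloaddition of a nitrone to an imine. The nitrone `[O-:9][N+:6]1=[CH:4]CCC1` is a five-membered ring of N6, C4 and three methylene carbons. Within that ring, C4 and N6 share a double bond. N6 carries a formal positive charge and is also bonded to the oxygen O9, which stands outside the ring and carries a formal negative charge. On its other ring side, N6 is linked to a methylene group. The reacting part of this molecule is the chain O9, N6, C4. The imine `[CH2:1]=[N:2]C` is an open chain of three heavy atoms: the methyl carbon, N2 and C1. N2 and C1 share a double bond, C1 bears two hydrogens, and these two atoms are the reacting part of this molecule. Two bonds form. C4-N2 joins the ring carbon of the nitrone to the nitrogen of the imine, and O9-C1 joins the oxygen of the nitrone to the methylene carbon of the imine. C4-N6 drops to a single bond, and N2-C1 drops to a single bond. O9-N6 is drawn as a single bond in reactant and product alike. At the saddle point the reacting atoms form a ring of five atoms, and the transition state is exo. The product `C[N:2]1[CH2:1][O:9][N:6]2CCC[C@H:4]12` holds a new five-membered ring of C1, N2, C4, N6 and O9, fused to the original ring through C4-N6. It carries no formal charges, C4 is a stereocentre with its one hydrogen, and C1 now stands between N2 and O9. Counted from the separated molecules: electronic energies, gas phase, geometries from B3LYP-D3(BJ)/def2-SVP throughout. This step's barrier is 11.2 kcal/mol at M06-2X/def2-TZVP and 10.4 kcal/mol at ωB97M-V/def2-TZVP: it moves by -0.8 kcal/mol. That move has a median of -0.6 kcal/mol in its class (47 steps computed alike) and runs from -1.1 kcal/mol to -0.2 kcal/mol in eight of ten: this step lies inside that span. What to allow for on a next step of this class computed alike: 0.5 kcal/mol around the barrier at M06-2X/def2-TZVP with the class's median added, as in eight of ten or more of these steps. For this step too the sum came within the allowance: 10.6 kcal/mol, 0.2 kcal/mol from its barrier at ωB97M-V/def2-TZVP; without the median added the miss is 0.8 kcal/mol; this step is itself among the 47 steps counted.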